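`c1nn(C2CCCCC2)c(=O)[c:2]([Cl:3])c1Cl.c1[c:9]([O-:5])cccc1`

How much of the C2-Cl3 bond is left at the saddle point when the phenoxide meets this ring?

The step as drawn is `c1nn(C2CCCCC2)c(=O)[c:2]([Cl:3])c1Cl.c1[c:9]([O-:5])cccc1>>[c:2]1(c(n(ncc1Cl)C1CCCCC1)=O)[O:5][c:9]1ccccc1.[Cl-:3]`.

The step is an attack by an anion on an aromatic carbon that carries a halogen.

Read the substrate atom by atom. C2 bears Cl3 and sits in a six-membered ring, between the carbonyl carbon and a carbon that carries a second chlorine. The ring also holds two adjacent nitrogens, and the one bonded to the carbonyl carbon bears a cyclohexyl group. The phenoxide carries its negative charge on O5, which is bonded to C9 of a benzene ring.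

Two changes are needed: the C2-O5 bond forms and the C2-Cl3 bond breaks. How close is O5 to C2 in the transition structure, and how far has Cl3 moved from C2?

The reactants show C2-Cl3 of length 1.71 Å at the start of the path. The transition state has 1.85 Å for C2-O5 and 1.74 Å for C2-Cl3 at the saddle.

Distances alone leave open how much bonding each contact carries. Bond orders come next, and GFN2-xTB yielded charges and Wiberg bond orders. The two reacting contacts carry a C2-O5 bond order of 0.42 at the saddle alongside a C2-Cl3 bond order of 0.96. On the phenoxide side, the same structure has a C9-O5 bond order of 1.20.

Which partner gives electrons? The phenoxide has given up charge at the transition state, and the substrate has taken up charge at the transition state.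

How high is the climb? For the energies, counting starts at the partners' complex, with gas-phase electronic energy, save where noted.

Behind structures and energies stands a neural network potential, OrbMol v2.

The calculation puts this step at a barrier of 10.3 kcal/mol. The barrier is that of a single initial conformer.

Where does the step come out? In the product `[c:9]1([O:5][c:2]2c(n(ncc2Cl)C2CCCCC2)=O)ccccc1`, the phenoxy group sits on C2 and the second chlorine stays on its carbon, while the chloride `[Cl-]` stands apart. The optimised product structure has a C2-O5 distance of 1.35 Å at the path's end. For the step as a whole, the computation yields a reaction energy of -24.7 kcal/mol, from start to end of the path, where the products lie together as one complex. The potential stands in for ωB97M-V in def2-TZVPD. To agree with DFT on steps of this kind, the energy of the saddle point was lowered by three tenths of a kcal/mol.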